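Beside the moving bond of molecule A, `c1c(F)c[c:8](F)[c:3]([cH:6]1)-[n:7]1[n:5]cc2cc(-c3cc(C(NC4CC4)=O)ccc3C)c(=O)n([c:1]12)[CH2:2]C`, we find a difluorophenyl ring joined through C3 to N7 of a pyrazole, and that pyrazole is fused to a pyridone whose nitrogen carries an ethyl group. Further out, the pyridone holds a tolyl ring with a cyclopropyl amide. Of the four atoms beside the axis of molecule A, C1 belongs to a fused ring, N5 is bare, C8 bears a fluorine and C6 bears a hydrogen. Behind both geometries and energies stands a neural network potential, OrbMol v2. We turn to molecule B, `c1([n:16]([c:14](-[c:15]2[c:12](ccc[cH:11]2)F)[n:9]n1)[CH3:13])-c1c(cc(cc1)Cl)Cl`, where a fluorophenyl ring is joined through C15 to C14 of a triazole, and the far carbon of that triazole holds a dichlorophenyl ring. Next to the axis of molecule B, C12 bears a fluorine, C11 bears a hydrogen, N16 bears a methyl group and N9 is bare. Then we draw molecule C, `c1[c:19]([c:21](-[c:22]2[c:18]3c(nc([n:17]2)C(N(Cc2ccccc2)C)=O)cccc3)[cH:23]cc1)[F:20]`, which puts a fluorophenyl ring through C21 on C22 of a quinazoline, and the other end of its pyrimidine ring holds an amide whose nitrogen carries a methyl group and a benzyl group. Around C21-C22 of molecule C, C19 bears a fluorine, C23 bears a hydrogen, C18 belongs to a fused ring and N17 is bare. We now have all the neighbours on the board, with a fluorine-bearing ring in every case. In each the step is a rotation around the bond between two aromatic rings, by way of the flat form. How do the barriers rank, and which atoms pass which on the way over? Counting starts at the starting minimum, in gas-phase electronic energy. We take molecule B and write down a barrier of 7.6 kcal/mol for molecule B. Each barrier comes from one starting conformer only. At the top N16 of molecule B faces C11 and N9 faces C12. The twist about C14-C15 of molecule B reads 5° at the top, against about 45° at the outset and about 60° at the finish. Where N16 of molecule B passes C11, the nearest approach is H13···H11 at 2.06 Å. The second minimum of molecule B sits 2.5 kcal/mol above the first. Next on the board is molecule C, and we write a barrier of 13.1 kcal/mol for molecule C. At the top C19 of molecule C faces N17 and C23 faces C18. At the top the angle between the two ring planes of molecule C comes to 9°; it is about 60° at the outset and about 60° at the finish. At the top, where C19 of molecule C meets N17, F20···N17 is down to 2.52 Å. The end of molecule C lies at 0.8 kcal/mol against the start, which counts as level. The potential mimics ωB97M-V with def2-TZVPD. The last entry on our board is a climb of 20.1 kcal/mol to the saddle point for molecule A. At the top C1 of molecule A faces C6 and N5 faces C8. At the outset the twist of one ring against the other of molecule A is about 75°, at the top 19°, at the finish about 80°. Where C1 of molecule A passes C6, the nearest approach is H2···H6 at 1.87 Å. Each molecule has a single located transition state here, and more may exist. End minus start of molecule A is 0.4 kcal/mol, too little to call one the lower. From the lowest barrier to the highest the order is molecule B, molecule C, molecule A. We keep all the drawings side by side on the board, each pair of rings with its own neighbours and its own far groups. These are different molecules, so a gap in barrier need not come from the axis alone.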